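In `C[CH:6]([CH:3]=O)[CH2:5][O:1]N` the carbon C6 carries a methyl group, the aldehyde carbon C3 and the methylene carbon C5. C5 in turn is bonded to the oxygen O1, and O1 bears an amino group. The products are `C[CH:6]=[CH2:5]` and `N[O:1][CH:3]=O`.

Which bonds must change to get from one side to the other? The aldehyde carbon leaves C6 and ends up on the oxygen: C6-C3 breaks, C5-O1 breaks, and C3-O1 forms. What is left of the carbon chain is an alkene, in which C6-C5 rises to a double bond. The whole reaction reads `C[CH:6]([CH:3]=O)[CH2:5][O:1]N>>C[CH:6]=[CH2:5].N[O:1][CH:3]=O`.

What shape does the saddle point take? The reacting atoms O1, C3, C6 and C5 form a ring of four atoms there. The saddle point and the minima on both sides of it were optimised at B3LYP-D3(BJ)/def2-SVP in the gas phase; each further level is a single point on those geometries.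

How high is the barrier of this step, and how does the number differ from level to level? The convention comes before any energy: barriers are counted from the minimum at the reactant end of the path; unless something else is named they are given in electronic energy, in the gas phase, at B3LYP-D3(BJ)/def2-SVP.

At the geometry's own level, the calculation finds a barrier of 57.7 kcal/mol in electronic energy above the minimum at the reactant end of the path at B3LYP-D3(BJ)/def2-SVP in the gas phase. The next level on the same geometries gives a barrier of 63.5 kcal/mol in electronic energy above the minimum at the reactant end of the path at M06-2X/def2-TZVP//B3LYP-D3(BJ)/def2-SVP in the gas phase. With the third level comes a barrier of 61.7 kcal/mol in electronic energy above the minimum at the reactant end of the path at ωB97M-V/def2-TZVP//B3LYP-D3(BJ)/def2-SVP in the gas phase.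

Where do the products lie relative to the reactant? The geometry's own level yields a 3.2 kcal/mol reaction energy in electronic energy between the minima at the two ends of the path at B3LYP-D3(BJ)/def2-SVP in the gas phase. The two single-point levels, taken in the same order, return a 4.1 kcal/mol reaction energy in electronic energy between the minima at the two ends of the path at M06-2X/def2-TZVP//B3LYP-D3(BJ)/def2-SVP in the gas phase and a 3.7 kcal/mol reaction energy in electronic energy between the minima at the two ends of the path at ωB97M-V/def2-TZVP//B3LYP-D3(BJ)/def2-SVP in the gas phase.

How large is each shift of the barrier against the geometry's own level? Set against B3LYP-D3(BJ)/def2-SVP, M06-2X/def2-TZVP//B3LYP-D3(BJ)/def2-SVP raises the barrier, counted from the minimum at the reactant end of the path, by 5.9 kcal/mol, both in electronic energy in the gas phase. Set against B3LYP-D3(BJ)/def2-SVP, ωB97M-V/def2-TZVP//B3LYP-D3(BJ)/def2-SVP raises the barrier, counted from the minimum at the reactant end of the path, by 4.0 kcal/mol, both in electronic energy in the gas phase.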